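`Fc1cccc(/[N:6]=[CH:8]/[C:1]2=[C:3]([CH3:5])CCC2)c1`

H5-N6 has to be made and H5-C5 has to be broken in `Fc1cccc(/[N:6]=[CH:8]/[C:1]2=[C:3]([CH3:5])CCC2)c1>>Fc1cccc([NH:6]/[CH:8]=[C:1]2/CCC[C:3]2=[CH2:5])c1`. The step drawn here, read from left to right, is a [1,5] sigmatropic shift of hydrogen from a methyl group, cis to the imine carbon and facing the lone pair of nitrogen, to the nitrogen of a 1-azadiene, giving a dienamine. The reactant `[CH3:5][C:3]1=[C:1](/[CH:8]=[N:6]/c2cccc(F)c2)CCC1` is a five-membered carbon ring with one double bond in it and a substituent on each end of that double bond. One substituent is a methyl group; the other is an imine carbon bearing one hydrogen, and the imine nitrogen carries an aryl ring with a fluorine meta to it. In labels, C5 is the methyl carbon, which holds three hydrogens, H5 among them, and is attached to C3. C3 is double-bonded to C1 and also bears a ring methylene. C1 bears C8 and a second ring methylene. C8 is double-bonded to N6 and carries one hydrogen. N6 bears the aryl ring and no hydrogen. Along the chain from C5 to N6, the double bonds change places. C5-C3 rises to a double bond, which leaves C5 a methylene end with two hydrogens. C1-C8 rises to a double bond, and C3-C1 and C8-N6 each drop to a single bond. N6 of the product `[CH2:5]=[C:3]1CCC/[C:1]1=[CH:8]/[NH:6]c1cccc(F)c1` now bears H5, the aryl ring and C8, with a new N-H bond. Barriers from the reactant at its lowest located minimum, in electronic energy, in the gas phase, on geometries optimised at B3LYP-D3(BJ)/def2-SVP. At B3LYP-D3(BJ)/def2-SVP this step's barrier is 28.3 kcal/mol, at B3LYP-D3(BJ)/def2-TZVP 30.8 kcal/mol: a move by +2.5 kcal/mol. In its class the 193 steps computed alike have a median move of +1.8 kcal/mol; eight of ten of those steps lie between +1.5 kcal/mol and +2.7 kcal/mol: this step lies inside that span. For a next step of this class computed alike, add the class's median to its barrier at B3LYP-D3(BJ)/def2-SVP and allow 0.9 kcal/mol either way for the barrier at B3LYP-D3(BJ)/def2-TZVP: in eight of ten cases or more a counted step stayed within the allowance. If nothing is added, this step's barrier at B3LYP-D3(BJ)/def2-SVP is 2.5 kcal/mol off the one at B3LYP-D3(BJ)/def2-TZVP; the median puts the sum at 30.1 kcal/mol, a distance of 0.7 kcal/mol: within the allowance. This step is itself among the 193 steps counted.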